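The bonds to be made and broken are read by their atom labels off this drawing: `CC(C)O[C:9]([N-:4][N+:6]#[C:7]C)=[O:1]>>CC(C)O[c:9]1[n:4][n:6][c:7](C)[o:1]1`. As drawn, from left to right, this step is a ring closure of an N-acyl nitrile imine to a 1,3,4-oxadiazole. The ring closes through the carbonyl oxygen of the alkoxycarbonyl group on nitrogen, not through that group's alkoxy oxygen.

One bond has to be made, C7-O1, and the drawing shows no connection between two atoms lost outright. The other changes are changes of bond type. C9-O1 drops to a single bond. N4-C9 rises to a double bond. C7-N6 drops from a triple bond to a double bond.

Reading the left side as a synthetic chemist, I see one open-chain molecule with separated formal charges: N6 carries the plus charge and N4 the minus charge. C7, the carbon that takes up O1, carries a methyl group. C9 is the carbonyl carbon, and it bears an isopropoxy group through its second oxygen. The right side is also one molecule, a neutral five-membered ring with two adjacent nitrogens and one oxygen. In this ring, O1 sits between the two ring carbons, one bearing the methyl group and the other the isopropoxy group. The formal charges of the left side have no counterpart in the drawing of the ring.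

Throughout this class one molecule becomes another; a single level serves throughout, B3LYP-D3(BJ)/def2-SVP in the gas phase, for geometries and harmonic frequencies too; a reaction energy here is the product side's energy less the reactant side's, taken between the reactant and the product, each at its lowest located minimum; free energies are for ideal gases at 298.15 K, each species at 1 atm. In electronic energy the reaction energy is -22.4 kcal/mol, in free energy -18.4 kcal/mol: this step's correction comes to +4.0 kcal/mol. Of this correction +0.7 kcal/mol is zero-point energy and thermal enthalpy and +3.3 kcal/mol the entropy term. Taking every class together, over 14,077 computed steps in which one molecule becomes another, none larger than 26 non-hydrogen atoms, the median correction is 0.0 kcal/mol, four in five from -1.7 kcal/mol to +2.8 kcal/mol; where no class is known, nothing is added to the electronic reaction energy; keep a margin of 2.8 kcal/mol. Within the class, over 134 counted steps, the correction has its median at +3.7 kcal/mol; +3.3 kcal/mol to +4.4 kcal/mol holds four of five; this step lies inside that range. For a further step of the class: add 3.7 kcal/mol to its electronic reaction energy to obtain the one in free energy; margin 0.7 kcal/mol (how far that range reaches from its median); a margin here is on the correction alone, not on the reaction energy's own accuracy. Here the rule by the count of molecules leaves -22.4 kcal/mol as it stands, and the calculation gives -18.4 kcal/mol: a gap of 4.0 kcal/mol, outside that rule's margin of 2.8 kcal/mol. With the class's median instead, -22.4 kcal/mol plus 3.7 kcal/mol makes -18.7 kcal/mol, 0.3 kcal/mol away from the computed -18.4 kcal/mol, inside the class's margin of 0.7 kcal/mol; on this step the class's rule is the closer of the two. B3LYP-D3(BJ)/def2-SVP puts this step's electronic reaction energy too high: on the same geometries ωB97M-V/def2-TZVP gives -30.8 kcal/mol.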